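Two bonds have to be made in `C[C:3](C#N)=[N+:4]=[N-:9].C[C:5](C)=[N:2]C(F)(F)F>>C[C@@:3]1(C#N)[N:4]=[N:9][N:2](C(F)(F)F)[C:5]1(C)C`: C3-C5, between the diazo carbon and the imine carbon, and N9-N2, between the terminal nitrogen of the diazo group and the imine nitrogen.

The step drawn here, read from left to right, is a 1,3-dipolar cycloaddition of a diazo compound to an imine.

The diazo compound `C[C:3](C#N)=[N+:4]=[N-:9]` has its reacting atoms in a chain of three, C3, N4 and N9, with a formal positive charge on N4 and a formal negative charge on N9. C3 stands at one end of that chain and bears a methyl group and a cyano group, so it carries no hydrogen. N9 stands at the other end and bears no substituent. The imine `C[C:5](C)=[N:2]C(F)(F)F` has a double bond between C5 and N2. C5 bears two methyl groups and likewise carries no hydrogen, and N2 bears a trifluoromethyl group.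

The new bond C3-C5 therefore joins two carbons that each carry two carbon substituents, and the new bond N9-N2 joins the unsubstituted end of the diazo group to the nitrogen that holds the trifluoromethyl group. Of the bonds already present, C3-N4 drops to a single bond and C5-N2 drops to a single bond. N4-N9 is drawn as a double bond on both sides of the reaction. Two bonds form and none breaks, so every atom of both reactants stays in the product.

That product, `C[C:5]1(C)[N:2](C(F)(F)F)[N:9]=[N:4][C@@:3]1(C)C#N`, holds a five-membered ring that runs from C3 through N4, N9, N2 and C5 and back to C3, with three nitrogens in a row and the two carbons side by side. The formal charges of N4 and N9 are gone from the drawing. The methyl and cyano groups remain on C3, which is the one stereocentre of the product as drawn, the two methyl groups remain on C5, and the trifluoromethyl group remains on N2.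

At the saddle point the reacting atoms C3, C5, N2, N9 and N4 form a ring of five atoms. A path was followed from that saddle point down to both ends, and the question for this case is what share of their change C3-C5 and N9-N2 have made there.

How far a bond has come means the share that it has made of its change in Wiberg bond order between the path's two ends; energies are electronic, at B3LYP-D3(BJ)/def2-SVP, in the gas phase, counted from the complex of the two partners. 29.9 kcal/mol up to the saddle point, -2.1 kcal/mol from end to end of the path. The saddle point in numbers: C3-C5 2.06 Å (bond order 0.48) and N9-N2 2.10 Å (bond order 0.35). At the saddle point the two forming bonds have come 41% of their way on the mean; its class, 60 steps computed alike, has a median of 38%, with eight of ten from 33% to 41%: this step lies at the upper edge of that span, within a point of its end. These steps split at their median reaction energy, -14.4 kcal/mol: the more downhill half has its saddle points at a median of 34%, the other half at 40%: in this class the bonds have come less far at the saddle points of the more downhill steps; this step is of the less downhill half. Three classes, computed alike and ordered by their median reaction energies, each with that median and, behind it, the median of how far the bonds have come at its saddle points: a 1,3-dipolar cycloaddition of a diazo compound to an alkyne, 252 steps: -44.3 kcal/mol, 26%; this step's class, 60 steps: -14.4 kcal/mol, 38%; a loss of dinitrogen from a 2,5-disubstituted tetrazole to a nitrile imine, 278 steps: +19.6 kcal/mol, 68%. Of every 100 steps of this step's class 62 have the bond in C3-C5's place further along at the saddle point, 0 the one in N9-N2's place, and in 38 the two are level or no call can be made; in this step C3-C5 is the further along. In this step's class the bonds have come within 5 points of the class's median in eight of ten or more of the steps: so much to allow for on a next step of the class; less far the more downhill that next step is.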